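In `[N-:2]=[N+:4]=[O:5].COCC[C:8]#[CH:9]>>COCC[c:8]1[n:2][n:4][o:5][cH:9]1`, C8 of the alkyne carries a two-carbon chain that ends in a methoxy group, and C9 carries one hydrogen. As drawn, from left to right, this step is a 1,3-dipolar cycloaddition of nitrous oxide to an alkyne.

What is the other molecule on the left? Nitrous oxide is a chain of three atoms: N2 stands at one end with a negative formal charge, N4 stands in the middle with a positive formal charge, and O5 stands at the other end.

What stands on the right? There is one molecule, a five-membered ring of two carbons, two nitrogens and one oxygen, in the sequence C8, N2, N4, O5, C9.

Which bonds are new, and which are gone? Two bonds form: O5-C9 at the carbon with the hydrogen, and N2-C8 at the carbon with the chain. No bond breaks as drawn. The left side draws C9-C8 as a triple bond, and O5-N4 and N4-N2 as double bonds; the right side draws all three as ring bonds.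

Both levels are run on one set of geometries, from B3LYP-D3(BJ)/def2-SVP; electronic energies in the gas phase are used throughout; a reaction energy is the difference between the separate, relaxed molecules of the two sides. This step's reaction energy reads -41.9 kcal/mol at B3LYP/def2-SVP and -46.2 kcal/mol at B3LYP-D3(BJ)/def2-SVP: the reaction energy shifts by -4.3 kcal/mol. Over 119 counted steps of this class, the shift has its median at -4.3 kcal/mol; -6.0 kcal/mol to -3.9 kcal/mol holds eight of ten; among those counted, this step lies inside that span. With a further step of this class in hand, the reaction energy at B3LYP-D3(BJ)/def2-SVP is estimated as the one at B3LYP/def2-SVP less 4.3 kcal/mol, give or take 1.7 kcal/mol (how far that span reaches from its median); it is the shift's spread that the margin measures: how near either level comes to the true value is another matter. On this step -41.9 kcal/mol less 4.3 kcal/mol gives -46.2 kcal/mol, which is the value computed at B3LYP-D3(BJ)/def2-SVP to the tenth; without the median shift the two values lie 4.3 kcal/mol apart.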